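What is actually on the page, before any number? The reaction as drawn is `CC[C:6]#[N+:4][N-:5][C:3](OC)=[CH2:2]>>CC[C:6]1=[N:4][N:5]=[C:3](OC)[CH2:2]1`. C6 carries an ethyl group and is triply bonded to N4, which bears the formal positive charge. N5, next to N4, bears the formal negative charge and is joined to C3. C3 carries a methoxy group and is doubly bonded to C2, a methylene end. One bond forms, C6-C2. N5-C3 rises to a double bond, and C3-C2 drops to a single bond. C6-N4 is drawn triple on the left and double on the right. The product holds a five-membered ring.

The step drawn here, read from left to right, is a 1,5-electrocyclisation of an N-vinyl nitrile imine.

A sceptic now has three questions about the climb to the saddle point. From where is it counted? Does its height stay put when the level changes? And when the medium changes?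

A number needs its terms. The setting, unless another is named: electronic energy, ωB97M-V/def2-TZVP//B3LYP-D3(BJ)/def2-SVP, the gas phase, with a barrier measured from the reactant at its lowest located minimum. In those terms, the ring closure has a barrier that comes to 11.4 kcal/mol in electronic energy above the reactant at its lowest located minimum at ωB97M-V/def2-TZVP//B3LYP-D3(BJ)/def2-SVP in the gas phase.

What about the starting point? The step begins from one molecule, and the minimum at the reactant end of the path is a starting point of its own. Counted from there, the calculation has a barrier that comes to 11.4 kcal/mol in electronic energy above the minimum at the reactant end of the path at ωB97M-V/def2-TZVP//B3LYP-D3(BJ)/def2-SVP in the gas phase.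

Next, what happens when the geometries are kept and the level is exchanged? In the calculation, one set of structures, the saddle point and the minima on both sides as optimised at B3LYP-D3(BJ)/def2-SVP, gives a barrier in electronic energy above the reactant at its lowest located minimum in the gas phase of 13.8 kcal/mol at B3LYP-D3(BJ)/def2-SVP, 12.9 kcal/mol at B3LYP/6-31G(d), 11.5 kcal/mol at B3LYP-D3(BJ)/6-31G(d) and 11.4 kcal/mol at ωB97M-V/def2-TZVP.

How large is each shift against the level that produced the geometries? Set against B3LYP-D3(BJ)/def2-SVP, B3LYP/6-31G(d)//B3LYP-D3(BJ)/def2-SVP moves the barrier, counted from the reactant at its lowest located minimum, by 0.9 kcal/mol: the two values count as about the same; both barriers are in electronic energy in the gas phase. Beside that stands a second comparison: set against B3LYP-D3(BJ)/def2-SVP, B3LYP-D3(BJ)/6-31G(d)//B3LYP-D3(BJ)/def2-SVP lowers the barrier, counted from the reactant at its lowest located minimum, by 2.3 kcal/mol; both barriers are in electronic energy in the gas phase.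

The medium remains to be tested, with one solvent in two continuum models and then a second solvent in the same two. At B3LYP-D3(BJ)/def2-SVP, in electronic energy, a conductor-like polarizable continuum model of acetonitrile in place of the gas phase moves the barrier, counted from the reactant at its lowest located minimum, by 0.2 kcal/mol: the two values count as about the same. With the second model of that solvent, at B3LYP-D3(BJ)/def2-SVP, in electronic energy, the SMD (solvation model based on density) continuum model of acetonitrile in place of the gas phase moves the barrier, counted from the reactant at its lowest located minimum, by 0.3 kcal/mol: the two values count as about the same. Turning to the other solvent, at B3LYP-D3(BJ)/def2-SVP, in electronic energy, a conductor-like polarizable continuum model of toluene in place of the gas phase moves the barrier, counted from the reactant at its lowest located minimum, by 0.1 kcal/mol: the two values count as about the same. Its second model completes the set: at B3LYP-D3(BJ)/def2-SVP, in electronic energy, the SMD (solvation model based on density) continuum model of toluene in place of the gas phase moves the barrier, counted from the reactant at its lowest located minimum, by 0.6 kcal/mol: the two values count as about the same.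

Where does the step lead, once the ring has closed? The closure shows a reaction energy of -44.3 kcal/mol in electronic energy between the minima at the two ends of the path at B3LYP-D3(BJ)/def2-SVP in the gas phase. It also shows a reaction energy of -55.2 kcal/mol in electronic energy between the minima at the two ends of the path at ωB97M-V/def2-TZVP//B3LYP-D3(BJ)/def2-SVP in the gas phase.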